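Which groups sit on or next to the reacting atoms? They can be read off the step as drawn, `[H]/[N:5]=[N+:9](/[C:1](C)=[CH:7]\[C-:2]=C)[CH2:4]C>>[H]/[N:5]=[N:9]/[C:1](C)=[CH:7]\[C:2](=C)[CH2:4]C`.

The steps of one class all share one pattern of changing bonds between the same elements; in this step a carbon-carbon bond forms and a carbon-nitrogen bond breaks; the members are steps that start from one molecule, taken from a public data set and computed anew. The class takes in which changing bonds share an atom and leaves out all else in a structure; in size the members go up to 10 non-hydrogen atoms.

What does the reactant carry at each of these atoms? N9 bears the formal positive charge. It holds an ethyl group through the methylene carbon C4, has a double bond to N5 and a single bond to C1. N5 carries one hydrogen. C1 carries a methyl group and is double-bonded to C7, which bears one hydrogen. C7 is singly bonded to C2, the carbon with the formal negative charge, and the other bond of C2 is a double bond to a methylene end. The molecule is an open chain with both formal charges in it, and neutral overall.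

Which bonds change? C4-C2 forms and C4-N9 breaks. The ethyl group passes from N9 to C2, two atoms linked through C1 and C7.

What is new in the product? C2 now bears the ethyl group beside C7 and its methylene end. N9 is left with two neighbours, N5 and C1, and neither formal charge remains.

Geometries from B3LYP-D3(BJ)/def2-SVP; on them electronic energies in the gas phase, barriers from the minimum at the reactant end of the path.

47.5 kcal/mol at B3LYP-D3(BJ)/def2-SVP, 53.1 kcal/mol at ωB97M-V/def2-TZVP: this step's barrier moves by +5.6 kcal/mol between the two. Of its class 155 steps are computed alike: for them that move has a median of +0.3 kcal/mol, and eight of ten lie between -5.1 kcal/mol and +6.3 kcal/mol: this step lies inside that span. A small median move, +0.3 kcal/mol: the allowance is what to mind; take the barrier at B3LYP-D3(BJ)/def2-SVP of a next step computed alike and add the median of its class; the barrier at ωB97M-V/def2-TZVP should lie within 6.0 kcal/mol of that: the sum lay that near in eight of ten or more of the steps counted. Taken as it is, this step's barrier at B3LYP-D3(BJ)/def2-SVP misses the one at ωB97M-V/def2-TZVP by 5.6 kcal/mol; adding the median gives 47.8 kcal/mol and leaves 5.3 kcal/mol: within the allowance. The 155 steps counted include this step.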